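`C[C:4](C#N)=[N+:2]=[N-:9].O=S(=O)(c1ccc(Cl)cc1)[C:6]#[N:3]`

Keep your eye on one ring today: the reacting atoms C4, N2, N9, N3 and C6, five atoms that form a ring at the transition state. You can find each of them in the reaction as drawn: `C[C:4](C#N)=[N+:2]=[N-:9].O=S(=O)(c1ccc(Cl)cc1)[C:6]#[N:3]>>C[C@:4]1(C#N)[N:2]=[N:9][N:3]=[C:6]1S(=O)(=O)c1ccc(Cl)cc1`. As drawn, from left to right, this step is a 1,3-dipolar cycloaddition of a diazo compound to a cyano group.

Read the left side with me. In the diazo compound, C4 carries a methyl group and a cyano group, and it is double-bonded to N2. N2 is double-bonded in turn to the terminal N9; N2 bears the formal positive charge and N9 the formal negative one. In the partner, C6 is triple-bonded to N3, and C6 also carries a sulfonyl group with a chlorophenyl ring on sulfur.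

Now the right side. The atoms are closed into a ring: C4 is bonded to N2 and to C6, N2 is double-bonded to N9, N9 is single-bonded to N3, and N3 is double-bonded to C6. The methyl and cyano groups stay on C4, and the sulfonyl group stays on C6. So you mark two new bonds, C4-C6 and N9-N3. C4-N2 drops to a single bond. C6-N3 is drawn triple on the left and double on the right. Two things are open for you now: the place of the transition state and the order of the two new bonds.

For the walk along the path, note that energies are given in electronic energy at B3LYP-D3(BJ)/def2-SVP in the gas phase and a barrier is counted from the complex of the two partners, unless something else is named. Note too that by bond order is meant the Wiberg bond order in the IAO basis.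

Where does the transition state lie? The transition state is reached at 42% of the stretch of the path in which the bonds change. Look there at the new bonds C4-C6 and N9-N3: 42% of the way along the stretch of the path in which the bonds change, the electronic energy at B3LYP-D3(BJ)/def2-SVP in the gas phase lies 16.7 kcal/mol above the complex of the two partners; C4-C6 measures 1.99 Å (bond order 0.43), N9-N3 measures 2.32 Å (0.25). In the calculation, the climb comes out as a barrier of 16.7 kcal/mol above the complex of the two partners, in electronic energy at B3LYP-D3(BJ)/def2-SVP in the gas phase. Next to it stands a barrier of 19.7 kcal/mol above the complex of the two partners, in electronic energy at ωB97M-V/def2-TZVP//B3LYP-D3(BJ)/def2-SVP in the gas phase.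

Which of the two new bonds has come further by then? At the transition state, C4-C6 is further along than N9-N3. And is that transition state early or late? At the transition state the two forming bonds stand, on average, at 35% of their change in bond order; under 40% counts as early and over 60% as late, so it is early; the per cent of the stretch measures something else, the place on the way.

Do C4-C6 and N9-N3 change together or one after the other? Along the path N9-N3 lags behind C4-C6. Place each bond on the stretch for yourself: C4-C6 is half changed at 45% of the stretch of the path in which the bonds change, and N9-N3 is half changed at 66% of that stretch. The path runs in one stage.

Look once more at C4-C6 and N9-N3: 100% of the way along the stretch of the path in which the bonds change, the electronic energy at B3LYP-D3(BJ)/def2-SVP in the gas phase lies 0.1 kcal/mol above the complex of the two partners; C4-C6 measures 1.53 Å (bond order 0.93), N9-N3 measures 1.57 Å (0.90). From the point at 100% of that stretch the energy has 2.2 kcal/mol yet to fall to the minimum at the product end of the path. The step has a -2.1 kcal/mol reaction energy between the minima at the two ends of the path, in electronic energy at B3LYP-D3(BJ)/def2-SVP in the gas phase.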